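The forecaster thought first of a carbon radical meeting an alkene. The drawing in question is `[c:7]1(c(C)nn(c(=O)c1NCCN1CCN(CC1)c1ccc(cc1)C)C)[CH:6]=[CH2:3].C[CH:4]C>>C[CH:4]([CH2:3][CH:6][c:7]1c(nn(C)c(c1NCCN1CCN(CC1)c1ccc(cc1)C)=O)C)C`.

The drawing shows an attack of a carbon radical at the unsubstituted end of a vinyl arene.

The new bond is C3-C4, which joins the methylene carbon of the vinyl group to the central carbon of the isopropyl radical. C3-C6 drops to a single bond, and in the product C6 carries the unpaired electron. C6 stands on the ring atom C7. That ring has six members, with two neighbouring nitrogens and a carbonyl group. A methyl group and the amino side chain stand on the two ring carbons beside C7.

The forecaster reasoned that attack at C3 would leave a stabilised radical at C6, delocalised into the ring. It reasoned that trading a carbon-carbon pi bond for a stronger sigma bond should make the step clearly exothermic. It expected an early transition state on those grounds. The forecaster judged the secondary radical to be nucleophilic and the ring to be electron-poor. It expected this polar match and the developing delocalisation to lower the barrier. It expected the two methyl groups on C4 to add a small cost. The groups flanking C7 might twist the vinyl group somewhat and reduce conjugation. The amino group should also weaken the polar benefit slightly. Dispersion attraction between the partners in the gas phase should lower the value too. The forecaster expected the forming C3-C4 bond to remain long at an early transition state.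

Both energies and geometries were produced by the neural network potential OrbMol v2.

Barriers count from the separate molecules, in gas-phase electronic energy.

The step as a whole carries a reaction energy that comes to -33.8 kcal/mol between the separated, relaxed molecules of the two sides. For the attack of the radical on the vinyl group, the computation shows a 2.7 kcal/mol barrier. The barrier comes from one initial conformer.

The blind guess of 4.0 kcal/mol for the barrier ended up 1.3 kcal/mol too high.

Now the geometry. The old double bond of the vinyl group shows a C3-C6 length of 1.33 Å in the path's first minimum, C3-C6 measuring 1.35 Å at the saddle point and C3-C6 measuring 1.49 Å at the path's product end. The link to the ring has C6-C7 at 1.48 Å in the path's first minimum, C6-C7 measuring 1.46 Å at the transition state and C6-C7 measuring 1.38 Å at the end of the path. For the new bond there is C3-C4 measuring 1.54 Å at the path's product end, set beside C3-C4 measuring 2.31 Å at the saddle.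

The guess of 2.35 Å for C3-C4 turned out 0.04 Å too long. The potential was built to copy ωB97M-V with def2-TZVPD. To agree with DFT on steps of this kind, the energy of the separated reactants was raised by four tenths of a kcal/mol.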